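The forecaster's first thought on seeing `n1cnn(C[C@@H](O)CO[c:1]2[cH:8][cH:7]c(cc2)C(N2CC[C@@H](C2)c2ccc(cc2)F)=O)n1.[CH3:4]>>c1c(F)ccc(c1)[C@@H]1CN(CC1)C(C1C=C[C:1](OC[C@H](O)Cn2nncn2)[C@@H:8]([CH3:4])[CH:7]=1)=O` was that the methyl radical would attack a bare ring carbon and leave a radical spread over the ring. What happens here is an attack of a small carbon radical on a carbon of a six-membered aromatic ring. As drawn, C8 is the ring carbon between C1 and C7, C1 carries the ether oxygen, and C8-C4 forms as the new bond to the methyl carbon.

The forecaster reasoned that the unpaired electron in the adduct would be shared over C1, C7 and the carbon para to C8. It argued that the alkoxy group on C1 would give some help through its oxygen lone pair. The amide-bearing carbon should lie on a node of that radical, so the carbonyl should offer only a mild inductive effect. The methyl radical was thought to be close to neutral in character, and the forecaster concluded that neither group would change the barrier much. The forecaster expected this site to behave nearly like benzene. Giving up the aromatic ring should cost energy, and the forecaster expected the addition to be only moderately exothermic. The forecaster reasoned that joining two separate species should add an entropy charge on top of the electronic barrier. The forecaster inferred a free energy barrier from these costs. The forecaster expected an early transition state with a long forming bond, and it inferred a distance for C8-C4 from that.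

Now the calculation, with one note first: energies are gas-phase free energy (298 K and 1 atm, Grimme's treatment of low modes), measured from the isolated molecules. Behind the structures and energies stands a neural network potential, OrbMol v2.

For the height of this step, the computation gives a barrier of 18.7 kcal/mol. The blind guess of 18.0 kcal/mol for the barrier lies 0.7 kcal/mol under the calculated value. The computed balance of the step is a reaction energy that comes to -4.9 kcal/mol between the separate, relaxed molecules of the two sides. The barrier is that of one initial conformer.

Now the ring. In the drawn product, C8-C1 and C7-C8 both drop to single bonds. The reactant has a C8-C1 separation of 1.39 Å at the reactant end of the path and a C7-C8 distance of 1.38 Å in the path's first minimum. The computed saddle point shows a C8-C1 length of 1.42 Å in the transition state and a C7-C8 distance of 1.40 Å in the transition state. The product carries C8-C1 measuring 1.50 Å at the path's end and a C7-C8 distance of 1.50 Å at the end of the path.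

For the new bond itself, the product has C8-C4 at 1.54 Å at the product end, and the saddle point has a C8-C4 distance of 2.19 Å at the saddle point. The forecast of 2.27 Å for C8-C4 is 0.08 Å longer than the calculated value. The potential aims to copy ωB97M-V in def2-TZVPD. To match DFT on similar steps, the energy of the separated reactants was raised by four tenths of a kcal/mol.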